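`CS[C:4](=[S:1])[O:6][c:3]1ccc(-c2ccccc2Cl)cc1`

At the ring carbon C3, C3-S1 has to be made and C3-O6 has to be broken, in the reaction `CS[C:4](=[S:1])[O:6][c:3]1ccc(-c2ccccc2Cl)cc1>>CS[C:4]([S:1][c:3]1ccc(-c2ccccc2Cl)cc1)=[O:6]`. The step drawn here, read from left to right, is a 1,3 shift of an aryl group from oxygen to sulfur in O-aryl thiono compounds. The reactant is an aryl methyl ester of dithiocarbonic acid. Its central carbon, C4, carries three heteroatoms: the thione sulfur S1 by a double bond, the oxygen O6 by a single bond, and the sulfur of a methylsulfanyl group by a single bond. O6 links C4 to C3, whereas S1 is bonded to C4 alone. The four reacting atoms form a chain that runs C3, O6, C4, S1, and the two ends of this chain are the atoms of the new bond. C3 is a carbon of a benzene ring and bears no hydrogen. Para to C3 on that ring stands a chlorophenyl ring, joined through a carbon-carbon bond, with its chlorine atom ortho to that link. Along the chain, C3-S1 forms and C3-O6 breaks, while O6-C4 rises to a double bond and C4-S1 drops to a single bond. What is new in the product is a carbonyl group at C4, with O6 as its oxygen, and a sulfur bridge through S1 between C4 and the ring carbon C3. Both barriers count from the reactant at its lowest located minimum, at B3LYP-D3(BJ)/def2-SVP, with geometries and harmonic frequencies of that level, as an ideal gas at 298.15 K and 1 atm; in this class one molecule passes through the saddle point. Zero-point energy, thermal enthalpy and entropy all change on the way up; the first two changes, and minus the temperature times the third, make the electronic barrier a free energy of activation. The correction of -0.5 kcal/mol carries this step's electronic barrier, 40.1 kcal/mol, to the barrier in free energy, 39.6 kcal/mol. Among 253 steps of this class the correction runs from -1.8 kcal/mol to -0.4 kcal/mol in four cases of five, with -1.1 kcal/mol as its median; the step told here lies inside that range. For a further step of the class: its electronic barrier less 1.1 kcal/mol, margin 0.7 kcal/mol: enough in at least four of five counted steps. Applied here the rule yields 39.0 kcal/mol, the calculation 39.6 kcal/mol; that leaves 0.6 kcal/mol, which is inside the margin.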